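The structures as drawn are `N(C(=O)C)c1c(O[C@@H]2[C@@H](O)[C@H]([C@@H]([C@@H](C[OH:6])O2)O)O)cccc1.[n+:4]1([C:8](=O)C)cn(C)cc1.O=C([O-:3])C>>[O:6](C[C@H]1O[C@H](Oc2c(NC(C)=O)cccc2)[C@@H](O)[C@H]([C@@H]1O)O)[C:8](C)=O.O=C([OH:3])C.c1n(C)c[n:4]c1`. O6 is the hydroxyl oxygen on the methylene group attached to the ring of the substrate, and H6 is the hydrogen on that oxygen. The ring of the substrate also bears other hydroxyl groups, and these carry no labels. C8 is the carbonyl carbon of the acetyl methylimidazolium: it bears a methyl group and a doubly bonded oxygen, and its remaining neighbour is N4, the ring nitrogen with the formal positive charge. O3 is the oxygen with the formal negative charge in the acetate. What happens here is an acyl transfer from an acyl imidazolium ion to an alcohol, with a carboxylate taking the proton.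

O6-C8 forms and H6-O3 forms; C8-N4 breaks and O6-H6 breaks. In the products, O6 is the ester oxygen bonded to C8, the former H6 is bonded to O3 in the acetic acid, and N4 is a neutral ring nitrogen. The drawings leave several matters open. How long are the two contacts around C8 at the transition state? Where does H6 stand between O6 and O3?

Around C8, the transition state has O6-C8 of length 1.71 Å in the transition structure and a C8-N4 distance of 1.55 Å at the transition state. Set beside these stand an O6-C8 distance of 1.35 Å in the path's last minimum and a C8-N4 distance of 1.45 Å at the path's reactant end. The hydrogen H6 shows an O6-H6 distance of 1.25 Å at the saddle and an H6-O3 distance of 1.17 Å at the saddle point. Beside these stand an O6-H6 distance of 0.98 Å at the path's start and an H6-O3 distance of 1.03 Å at the path's product end.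

Distances alone do not give the bonding, and the next question concerns that. In what follows, Wiberg bond orders come from GFN2-xTB. What bond orders do the contacts around C8 have? The computed structure shows O6-C8 with a bond order of 0.52 at the saddle point and C8-N4 with a bond order of 0.77. And the contacts around H6? Here the computation yields O6-H6 with a bond order of 0.34 and H6-O3 with a bond order of 0.48.

How high is the barrier, and where does the step finish in energy? Behind both geometries and energies stands OrbMol v2, a neural network potential. The potential imitates ωB97M-V with def2-TZVPD. The electronic energies were corrected by a small network trained on related steps at the potential's target DFT level. For the energies, the zero is the minimum at the start of the path, with gas-phase electronic energy; at the start of the path the molecules form one complex. This step has a barrier that comes to 11.5 kcal/mol. For the overall change, the calculation shows a reaction energy that comes to -22.3 kcal/mol between the two end minima, with the products together as one complex. The start is one located arrangement of the partners, in one conformer, which need not be the lowest. Zero-point energy is missing from the electronic energies, and a hydrogen moves in this step. The drawing leaves out a hydrogen bond from the former H6 to N4, present at the end. Not drawn is a hydrogen bond at all three points, from a hydroxyl hydrogen that stays on its atom to O3. At the end of this path the imidazole has left the carbon; a shallow tetrahedral adduct on the way is not ruled out at the reference level.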